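`C[B-:4](C)([CH2:6][CH:8]=[CH2:7])[N+:9](C(F)F)=[CH2:2]`

Bond C7-C2 has to be made and bond C6-B4 has to be broken in `C[B-:4](C)([CH2:6][CH:8]=[CH2:7])[N+:9](C(F)F)=[CH2:2]>>C[B:4](C)[N:9](C(F)F)[CH2:2][CH2:7][CH:8]=[CH2:6]`: what does this step do at its atoms, and what barrier does it have?

The step drawn here, read from left to right, is a transfer of the allyl group from boron to the imine carbon within the adduct of an allylborane with an imine, over a ring of six, giving an aminoborane.

The reactant is a neutral molecule with two formal charges: B4 is negative and N9 is positive. B4 carries two methyl groups, the allyl group through its methylene carbon C6, and N9. In that allyl group C6 is joined to C8, and C8 is doubly bonded to the terminal methylene carbon C7. N9 carries a difluoromethyl group and is doubly bonded to C2, a methylene carbon. On the way to the product, C7-C8 drops to a single bond, C8-C6 rises to a double bond, and N9-C2 drops to a single bond. The product is neutral and has no formal charges. B4 carries three groups, the two methyl groups and N9, and N9 carries three, B4, C2 and the difluoromethyl group. From N9 a chain of four carbons runs through C2 and C7 to C8, which ends in the double bond to C6, now a terminal methylene carbon.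

Nothing was optimised in a solvent model: the gas-phase geometries are kept, and the energy in such a model is computed on them as they are; the zero of every barrier is the reactant at its lowest located minimum; the level is B3LYP-D3(BJ)/def2-SVP throughout, and the kind of energy is electronic.

This step's barrier stands at 3.9 kcal/mol in the gas phase and at 4.9 kcal/mol in a conductor-like polarizable continuum model of toluene; that makes a shift of +1.0 kcal/mol.

With 81 steps of this class counted, this change of medium moves the barrier by +1.2 kcal/mol in the median; +0.5 kcal/mol to +1.8 kcal/mol covers eight of ten steps; this step is one of the counted; it lies within that span.

Where a further step of this class comes in, the barrier in the conductor-like model of toluene is estimated as the one in the gas phase plus 1.2 kcal/mol, plus or minus 0.7 kcal/mol, the farthest that the span runs from its median; no error of a continuum model is in that margin, only the spread of the shift; the margin of this class is larger than half of its median shift (0.7 kcal/mol against 1.2 kcal/mol): in eight of ten counted steps the barrier shifts the same way, by +0.5 kcal/mol at one end and +1.8 kcal/mol at the other.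

Worked through for this step, 3.9 kcal/mol plus 1.2 kcal/mol equals 5.1 kcal/mol; in the conductor-like model of toluene the calculation finds 4.9 kcal/mol; the gap, 0.2 kcal/mol, lies inside the margin; had nothing been added, 1.0 kcal/mol would lie between the two. The transition state computed for this step is a boat.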